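`[CH3:4][OH:8].c1cc(C[CH:9]=[O:1])ccn1>>[CH2:4]=[O:8].c1cc(C[CH2:9][OH:1])ccn1`

`[CH3:4][OH:8].CC(C)OC[CH:9]=[O:1]>>[CH2:4]=[O:8].CC(C)OC[CH2:9][OH:1]`

The pair shown is made of two reactions of a single class: from left to right as drawn, an uncatalysed transfer of two hydrogens from an alcohol to a carbonyl group each time.

One group is changed between the two structures: the 4-pyridyl member has a 4-pyridyl group where the isopropoxy member has an isopropoxy group. On the left-hand side of each stand methanol, with C4 as its carbon and O8 as its oxygen, and an aldehyde, with C9 as the carbonyl carbon and O1 as the carbonyl oxygen. On the right-hand side of each stand formaldehyde, made up of C4 and O8, and a primary alcohol, with its hydroxyl oxygen O1 on C9.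

Both members change the same bonds. The right-hand side has two bonds that the left-hand side lacks: H4-C9 forms and H8-O1 forms. Two others are gone: H4-C4 breaks and O8-H8 breaks. C4-O8 rises to a double bond, and C9-O1 drops to a single bond.

Now for where the changed group sits. On both sides of each reaction, it stands on the methylene carbon next to C9, one carbon away from C9 itself. The 4-pyridyl group is attached through the ring carbon opposite the ring nitrogen, the isopropoxy group through its oxygen.

Either member's reaction energy is a difference between the separate, relaxed molecules of the two sides: right-hand side less left-hand side; lower means further towards the negative; at 1.0 kcal/mol or less apart, two reaction energies are too close to call; only the level changes; the reaction energies stay electronic and in the gas phase; the four numbers rest on the structures optimised at B3LYP-D3(BJ)/def2-SVP.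

The 4-pyridyl member's reaction energy at B3LYP/def2-SVP amounts to 3.3 kcal/mol, the isopropoxy member's to 0.6 kcal/mol; the two differ by 2.7 kcal/mol, with the isopropoxy member the lower.

At B3LYP-D3(BJ)/def2-SVP, 2.2 kcal/mol is computed as the reaction energy of the 4-pyridyl member, 0.4 kcal/mol as that of the isopropoxy member: a difference of 1.8 kcal/mol, and the isopropoxy member lies lower.

On paper, the isopropoxy member's reaction forwards and the 4-pyridyl member's backwards add up to an exchange, whose energy is the isopropoxy member's reaction energy less the 4-pyridyl member's.

Between B3LYP/def2-SVP and B3LYP-D3(BJ)/def2-SVP the shifts in reaction energy are -1.1 kcal/mol for the 4-pyridyl member, -0.2 kcal/mol for the isopropoxy member; the difference was -2.7 kcal/mol and becomes -1.8 kcal/mol: a change of 0.9 kcal/mol.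

Within the class (249 counted pairs from 225 reactions), one reaction energy shifts by 0.6 kcal/mol and a pair's difference by 0.2 kcal/mol (median sizes); in eight pairs out of ten the difference changes by 0.4 kcal/mol at most; a lower member is named at B3LYP/def2-SVP in 162 pairs; at B3LYP-D3(BJ)/def2-SVP that member stays lower in 152, gives way in none, and the call is too close in 10; that count includes this pair.

For a pair of the class that was not counted, take the difference as it stands at B3LYP/def2-SVP and use that value at B3LYP-D3(BJ)/def2-SVP: eight pairs out of ten stay within 0.4 kcal/mol; the ranking is kept in 152 of 162 ranked pairs; for a single reaction energy the median shift is 0.6 kcal/mol, two times the difference's 0.2 kcal/mol or more; what is measured is the change of level, not the error of either level.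

Held against that rule, this pair's difference changes by 0.9 kcal/mol, outside the rule's 0.4 kcal/mol; at B3LYP/def2-SVP as at B3LYP-D3(BJ)/def2-SVP, the lower reaction energy belongs to the isopropoxy member.

How often such an estimate holds was counted on some computed cases of the class; for further cases it may hold less often.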